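`C[C:5]1=[C:8](c2ccc(C(F)(F)F)cc2)[O:9][C:10](=[O:6])[C:2]1=[O:1]`

C10 carries the carbonyl oxygen O6 and C2 carries the carbonyl oxygen O1, and these two carbonyl carbons are neighbours in the ring of `C[C:5]1=[C:8](c2ccc(C(F)(F)F)cc2)[O:9][C:10](=[O:6])[C:2]1=[O:1]>>C[C:5]([C:8](c1ccc(C(F)(F)F)cc1)=[O:9])=[C:2]=[O:1].[C-:10]#[O+:6]`.

As drawn, from left to right, this step is a loss of carbon monoxide from a furan-2,3-dione to an alpha-oxoketene.

What is each molecule? The left side holds one molecule, with a five-membered ring of four carbons and one oxygen. The right side holds two molecules: the alpha-oxoketene, an open chain with a ketone group at one end of its central carbon and a ketene group at the other, and carbon monoxide.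

Which bonds are gone? Two bonds break, O9-C10 and C10-C2, and these are the two ring bonds that hold C10. The ring opens, and C10 and O6 form a molecule of their own. In that molecule C10-O6 rises to a triple bond, drawn with a negative formal charge on C10 and a positive formal charge on O6.

Which bonds are new? The drawing joins no new pair of atoms, and the changes lie in bond order. O9-C8 rises to a double bond, and O9, the ring oxygen on the left, is the ketone oxygen on the right. C5-C8 drops to a single bond. C2-C5 rises to a double bond, and C2 is the central carbon of the ketene group.

What sits on the carbons of the chain? C5 bears a methyl group. C8 bears a phenyl ring with a trifluoromethyl group in the para position.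

The two reaction energies told here are taken between the separate, relaxed molecules of the two sides, as the product side's energy less the reactant side's; in this class one molecule becomes two; everything here is at B3LYP-D3(BJ)/def2-SVP in the gas phase, the geometries and harmonic frequencies too. This step's reaction energy: 24.5 kcal/mol in electronic energy, 20.2 kcal/mol with zero-point energy; the correction is -4.3 kcal/mol. The correction is a change in zero-point energy, the energy that every vibration keeps even at absolute zero: one molecule ends as two, so some vibrations have turned into free motion, and the product side holds less zero-point energy. Leaving the class aside and counting all 8,144 computed steps in which one molecule becomes two, none larger than 24 non-hydrogen atoms, the median correction is -3.8 kcal/mol, four in five from -5.0 kcal/mol to -2.4 kcal/mol; for a step whose class is not counted, that gives: electronic reaction energy less 3.8 kcal/mol, margin 1.4 kcal/mol. Within the class, over 350 counted steps, the correction has its median at -4.3 kcal/mol; -4.5 kcal/mol to -3.9 kcal/mol holds four of five; the step told here stands inside that range. Knowing the class sharpens the estimate: take 4.3 kcal/mol off the electronic reaction energy of a further step to reach the one with zero-point energy, margin 0.4 kcal/mol, as far as that range reaches from the median; the two margins come from how far the corrections scatter; the error of the level itself is in neither. On this step, by the count of molecules alone, 24.5 kcal/mol less 3.8 kcal/mol gives 20.7 kcal/mol, 0.5 kcal/mol from the computed 20.2 kcal/mol: inside the count's margin of 1.4 kcal/mol. The class's rule on this step: 24.5 kcal/mol less 4.3 kcal/mol gives 20.2 kcal/mol, which is the computed value to the tenth; here the class's rule comes nearer. For steps of this kind the more reliable ωB97M-V/def2-TZVP puts the electronic reaction energy about 8 kcal/mol lower than B3LYP-D3(BJ)/def2-SVP does, which would make it about +16 kcal/mol for this step.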